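The forecaster had the drawing, the bonds that change, the level, the medium and the question in front of it, and it had no number from the calculation. That is the position of a chemist with a structure on the board and nothing else. Here is the drawing: `CO[C:6]1=[CH:1][C@@H:4](c2ccccc2)[O:8][C:9](=O)[CH2:7]1>>CO[C:6](/[CH:1]=[CH:4]\c1ccccc1)=[CH2:7].O=[C:9]=[O:8]`. The step drawn here, read from left to right, is a retro-hetero-Diels-Alder loss of carbon dioxide from a 3,6-dihydro-2-pyranone to a diene.

Start with the left side. The starting material is a six-membered ring with one oxygen in it. Going round, C6 carries the methoxy group and is double-bonded to C1. C1 is joined to C4, which carries the phenyl group, and C4 is joined to the ring oxygen O8. O8 is joined to the carbonyl carbon C9, C9 to the methylene carbon C7, and C7 is bonded back to C6. Two bonds break, C7-C9 and C4-O8. On the right, C9 leaves with both its oxygens as carbon dioxide, with O8-C9 going from a single to a double bond. The remaining four carbons form a chain: C7 is now a methylene end double-bonded to C6, C6 keeps the methoxy group and is single-bonded to C1, and C1 is double-bonded to C4, which keeps the phenyl group. With only this in hand, the open questions are how long the two breaking bonds get at the transition state, what that transition state looks like, and how high the barrier is.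

The forecaster reasoned that stretching C4-O8 would place positive charge on C4, and that the phenyl ring and the methoxy oxygen on C6 would share it. It reasoned that O8 would pick up carboxylate-like negative charge. The forecaster argued that breaking C7-C9 first would give a poorly stabilised pair. The carbon-oxygen bond should therefore be considerably more advanced at the transition state than the carbon-carbon bond. The forecaster guessed a length for each of the two on that reasoning. The forecaster judged that benzylic and enol ether donation would bring the barrier down. It thought that the two fragments would help the free energy barrier a little through their gain in entropy. The forecaster guessed a figure for that barrier from these points. The forecaster concluded that the transition state would be central overall because one bond would be far along while the other would have hardly begun.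

Now the calculation, beginning with the carbon-oxygen bond. The computed path runs from C4-O8 at 1.45 Å at the reactant end of the path to C4-O8 at 2.28 Å at the transition state. The forecast of 2.25 Å for C4-O8 came out 0.03 Å too short, which counts as a hit.

The carbon-carbon bond comes next, the link between the ring methylene and the carbonyl carbon. Here the path runs from C7-C9 at 1.53 Å at the reactant end of the path to C7-C9 at 1.68 Å at the transition state. The forecast of 1.95 Å for C7-C9 came out 0.27 Å too long.

Bond lengths are one measure of the change, and bond orders are another. By bond order is meant the Wiberg bond order in the IAO basis, by charge the IAO charge, at B3LYP-D3(BJ)/def2-SVP. The two breaking bonds stand at C4-O8 with a bond order of 0.22 at the transition state, next to C7-C9 with a bond order of 0.72. Toward the phenyl ring stands C1-C4 with a bond order of 1.47, and in the unit leaving as carbon dioxide stands O8-C9 with a bond order of 1.47. At the methoxy end of the ring stand C7-C6 with a bond order of 1.15 and C6-C1 with a bond order of 1.35. As for the sequence, along the path C4-O8 changes before C7-C9, and the path has a single stage. C4-O8 stands at 76% of its change in bond order at the transition state, while C7-C9 stands at 24% of its change in bond order. The two breaking bonds have made 50% of their change in bond order on average. The blind forecast that the transition state would be central holds: the saddle point is central.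

That leaves the energy of the step. Unless something else is named, an energy here is a free energy (harmonic, 1 atm) at ωB97M-V/def2-TZVP on geometries from B3LYP-D3(BJ)/def2-SVP in the gas phase, and a barrier is counted from the reactant at its lowest located minimum. Between the lactone and the two products stands a -9.7 kcal/mol reaction energy in free energy (harmonic, 1 atm) between the separate, relaxed molecules of the two sides at ωB97M-V/def2-TZVP//B3LYP-D3(BJ)/def2-SVP in the gas phase. The climb comes out as a barrier of 36.6 kcal/mol in free energy (harmonic, 1 atm) above the reactant at its lowest located minimum at ωB97M-V/def2-TZVP//B3LYP-D3(BJ)/def2-SVP in the gas phase. The blind forecast of 32.0 kcal/mol for the barrier in free energy (harmonic, 1 atm) above the reactant at its lowest located minimum at ωB97M-V/def2-TZVP//B3LYP-D3(BJ)/def2-SVP in the gas phase came out 4.6 kcal/mol too low.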